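The structure is `CCc1cc[c:6]([N:1]2[CH2:2][CH2:5][CH2:8][C@H:3]([c:7]3cccc(O)c3)[CH2:4]2)[cH:9]c1`. Start at the ethyl group on the benzene ring at the far left of the string. Across that ring, C6 is bonded to N1. N1 belongs to the saturated ring of C2, C5, C8, C3 and C4, closed by the C4-N1 bond. At C3 the bond C3-C7 carries a second benzene ring, with a hydroxyl group at a meta position. The atoms that move are those of the saturated ring, C2-C5-C8-C3-C4-N1, and both benzene rings ride on it as substituents. The motion is a piperidine ring passing out of its chair. The chair is the one in which C7 on C3 is axial. The neural network potential OrbMol v2 gave both energies and geometries. The path starts from this chair, which need not be the lower one. From the chair the ring passes to a boat-like form.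

The forecaster began from a plain saturated ring of this size, with its familiar cost of reaching the half-chair-like barrier and its twist-boat some way above the chair, and then adjusted those figures. N1 looked partly flattened by the pull of the aryl ring on its lone pair, which already supplied part of the torsional distortion the half-chair needs, and torsions about carbon-nitrogen bonds seemed cheaper than those about carbon-carbon bonds, so a path through the N1 side promised some saving. The starting chair also seemed to carry real though limited strain, as C7 met the axial hydrogen on C5 and lay near the lone pair side of N1, which has no axial hydrogen of its own. Twisting let C7 move to a pseudo-equatorial position and released much of that strain, which brought both the barrier and the end point down relative to the start. The aryl group on N1 could keep its overlap in a twist form with some loss, adding little penalty, and the ethyl and hydroxyl groups were too remote to matter. The forecaster therefore settled on a barrier a little under the parent value and a twist-boat somewhat above the start.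

How high does the ring climb on its way out of the chair? Gas-phase electronic energy is meant, measured from the starting minimum, unless noted. The calculation locates a saddle point 9.2 kcal/mol above the start in electronic energy. One starting conformer lies behind the barrier. The same top carries 9.3 kcal/mol as the free energy of activation at 298 K (Grimme's treatment of low modes). The guess for the barrier in electronic energy, 9.3 kcal/mol, came out 0.1 kcal/mol too high.

Where does the step end? The step ends 4.5 kcal/mol above its start in electronic energy, and in free energy at 298 K the end lies at 3.7 kcal/mol against the start. The forecast of 3.8 kcal/mol for end minus start in electronic energy lay 0.7 kcal/mol too low. The potential was built to copy ωB97M-V/def2-TZVPD.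

What happens to the geometry along the path? The total of the bond angles around N1 is about 345° in the chair, 347° at the top and about 350° in the boat-like form. In the chair the total pucker of the ring is 0.55 Å, at the top 0.54 Å, in the boat-like form 0.75 Å. The twist about C6-N1 (zero when flat) is about 0° at the top. The boat-like form is held by a barrier of 4.7 kcal/mol in electronic energy for the way back. The step ends before the inverted chair, which was left out.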